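`C[CH:4]=[O:7].[H]/[N:6]=[C:5](/C)O`

The bonds to be made, and the double bonds to be reduced to single bonds, lie among the labelled atoms C4, O7, C5 and N6 of `C[CH:4]=[O:7].[H]/[N:6]=[C:5](/C)O>>C[CH:4]1[O:7][C:5](C)(O)[NH:6]1`. Sorted by what happens to the bonds, this step stands with steps that start from two molecules, from a public data set, recomputed at one level, in which likewise a carbon-nitrogen bond forms, a carbon-oxygen bond forms, a carbon-nitrogen double bond becomes a single bond and a carbon-oxygen double bond becomes a single bond. For the class it counts which bonds change and which of them share an atom, nothing else in the molecules; no member has more than 9 non-hydrogen atoms.

Acetaldehyde supplies the carbon-oxygen double bond C4-O7: C4 carries a methyl group and a hydrogen, and O7 is terminal. Acetimidic acid supplies the carbon-nitrogen double bond C5-N6: C5 carries a methyl group and a hydroxyl group, and N6 carries one hydrogen. The two molecules are joined crosswise across these double bonds, with the nitrogen N6 bonding to the aldehyde carbon C4 and the oxygen O7 bonding to the imidic acid carbon C5. Two bonds form in the same step, N6-C4 and C5-O7. C4-O7 drops to a single bond, and C5-N6 drops to a single bond. At the transition state the reacting atoms form a ring of four atoms.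

What is new in the product is a saturated four-membered ring in which the oxygen and the nitrogen each stand between the two ring carbons. C4 now bears an oxygen, a nitrogen, a methyl group and a hydrogen; C5 bears two oxygens, a nitrogen and a methyl group; N6 bears two carbons and a hydrogen; O7 bears two carbons.

Both barriers count from the separated molecules, at B3LYP-D3(BJ)/def2-SVP, with geometries and harmonic frequencies of that level, as ideal gases at 298.15 K and 1 atm each; in this class two molecules meet at the saddle point. The Gibbs free energy of activation is the electronic barrier plus the changes in zero-point energy and thermal enthalpy, plus the entropy term, which is minus the temperature times the change in entropy. For this step the calculation gives 33.4 kcal/mol in electronic energy and 48.3 kcal/mol in free energy: its correction is +14.9 kcal/mol. At the saddle point the two partners travel and tumble as one body; the free motion that is lost shows in the entropy term, +13.8 kcal/mol by itself. The class is counted over 46 steps: their median correction is +14.1 kcal/mol, and four in five of them fall between +12.8 kcal/mol and +15.1 kcal/mol; the step told here lies inside that range. A margin of 1.3 kcal/mol around the electronic barrier plus 14.1 kcal/mol took in at least four in five of these steps: keep it for a further step. Tried on this step: 33.4 kcal/mol and 14.1 kcal/mol add up to 47.5 kcal/mol; the calculation gives 48.3 kcal/mol: 0.8 kcal/mol off, inside the margin.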